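The forecaster had only the drawing to go on: the starting aldehyde `C[C@:9]12O[C@H:1]1[C@H:6]2[CH:8]=O`, the product `C[C@@:9]1([CH:8]=O)[CH:6]=[CH:1]O1`, and the list of bonds that change. It had no energy, no geometry and no bond order from any calculation. The drawing itself says a good deal. In the starting material C9, C1 and C6 make a three-membered carbon ring, and an oxygen atom bridges C9 and C1, so that C9-C1 is shared by two three-membered rings. C9 also carries a methyl group, and C6 carries the formyl group through C8. In the product the ring has four members, made of the oxygen, C9, C6 and C1. On the way there C9-C1 breaks, C6-C8 breaks, C9-C8 forms, and C1-C6 rises to a double bond. The formyl group ends up next to the methyl group on C9. With labels the whole change reads `C[C@:9]12O[C@H:1]1[C@H:6]2[CH:8]=O>>C[C@:9]1([CH:8]=O)O[CH:1]=[CH:6]1`.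

The forecaster pictured a single motion in which the formyl group slides from one carbon to its neighbour. It reasoned that acyl groups migrate well because the carbonyl oxygen can accept electron density in the bridged arrangement. The forecaster argued that the methyl group and the ring oxygen should both support whatever character develops at the receiving carbon as the shared bond lets go. It expected the opening of the fused bicycle to make the reaction strongly downhill. The forecaster concluded that the transition state should therefore come early, with the old bond to the formyl carbon only stretched somewhat and the new one still long. The forecaster thought the shared bond would have to loosen before migration could proceed, and it expected a barrier that was not trivial but moderate.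

Now to the computed saddle point, starting with its geometry. The reacting atoms C9, C1, C6 and C8 form a ring of four atoms there, and the structure has a single imaginary frequency of 646i cm-1. The new bond to the formyl carbon comes out with C9-C8 measuring 1.74 Å at the transition state, against C9-C8 measuring 1.52 Å at the product end of the path. The blind forecast of 2.15 Å for C9-C8 at the transition state was 0.41 Å too long. The bond that the formyl group leaves starts with C6-C8 measuring 1.50 Å at the reactant end of the path, and the optimised saddle point has C6-C8 measuring 1.58 Å at the transition state. On this second distance, the forecast of 1.95 Å for C6-C8 was 0.37 Å too long. The shared bond of the bicycle goes from C9-C1 measuring 1.42 Å at the reactant end of the path to C9-C1 measuring 1.71 Å at the transition state.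

Lengths are one gauge of how far each bond has come; bond orders are another. A word on the bookkeeping: the charges are IAO charges and the bond orders are of Wiberg's kind, in the IAO basis, at B3LYP-D3(BJ)/def2-SVP. For the bond being made, C9-C8 has made 64% of its change in bond order at the transition state. For the shared ring bond, C9-C1 has made 53% of its change in bond order, and for the departing bond of the formyl group, C6-C8 has made 18% of its change in bond order. The bond between C1 and C6 shows a C1-C6 bond order of 1.33. As for the sequence, along the path C9-C8 changes before C6-C8, and along the path C9-C1 changes before C6-C8. In the calculation the path runs in one stage. Over the set, on average the three forming and breaking bonds stand at 45% of their change in bond order at the transition state. Where that places the saddle point along the path: the blind forecast that the transition state would be early does not hold: the saddle point is central.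

What remains is the energy, and for that a convention is needed: what follows is electronic energy at ωB97M-V/def2-TZVP on geometries from B3LYP-D3(BJ)/def2-SVP in the gas phase wherever nothing else is named, with each barrier counted from the minimum at the reactant end of the path. From one end of the path to the other, the calculation finds a reaction energy in electronic energy between the minima at the two ends of the path at ωB97M-V/def2-TZVP//B3LYP-D3(BJ)/def2-SVP in the gas phase that comes to -28.3 kcal/mol. The climb to the four-atom ring at the saddle point comes out as a barrier of 44.7 kcal/mol in electronic energy above the minimum at the reactant end of the path at ωB97M-V/def2-TZVP//B3LYP-D3(BJ)/def2-SVP in the gas phase. The blind forecast of 22.0 kcal/mol for the barrier in electronic energy above the minimum at the reactant end of the path at ωB97M-V/def2-TZVP//B3LYP-D3(BJ)/def2-SVP in the gas phase was 22.7 kcal/mol too low.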